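`CCC[C:1](C)([CH3:5])[Se@@:7](C)=[O:8]>>CCC[C:1](C)=[CH2:5].C[Se:7][OH:8]`

`C[Se@:7](=[O:8])[C:1](C)(CCC(F)(F)F)[CH3:5]>>C[Se:7][OH:8].C[C:1](CCC(F)(F)F)=[CH2:5]`

The two reactions drawn here belong to one class: read from left to right, each is a selenoxide syn elimination.

The single change between the two structures lies at the end of the carbon chain: the terminal methyl group of the methyl member is a trifluoromethyl group in the trifluoromethyl member. This group is joined to a run of two methylene carbons, and that run is attached to C1. It therefore stands neither on an atom that gains or loses a bond nor next to one. Each reactant is a selenoxide: Se7 carries a methyl group, the oxygen O8 and the tertiary carbon C1. C1 bears a methyl group, the chain and C5, a methyl carbon that holds the hydrogen H5. In both reactions the H5-O8 bond forms, the H5-C5 and C1-Se7 bonds break, and C1-C5 rises to a double bond. Each reaction gives two products. One is common to both: methaneselenenic acid, in which Se7 keeps its methyl group and is singly bonded to O8, which carries the former H5. The other is a terminal alkene with C5 as its methylene end; C1 holds the methyl group and the chain, which keeps the end group of its member.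

The two barriers have the same kind of zero: the reactant at its lowest located minimum; which barrier is the lower is said only for gaps over 1.0 kcal/mol; the level and the medium stay the same throughout: B3LYP-D3(BJ)/def2-SVP, in the gas phase; one set of geometries, from B3LYP-D3(BJ)/def2-SVP, serves both kinds of energy, and the harmonic frequencies come from there too; the free energies are for 298.15 K, each molecule taken as an ideal gas at 1 atm.

The methyl member comes to a barrier of 16.7 kcal/mol in electronic energy, the trifluoromethyl member to one of 18.1 kcal/mol; the gap is 1.4 kcal/mol, and the lower barrier is the methyl member's.

In free energy the calculation gives 13.2 kcal/mol for the methyl member and 14.0 kcal/mol for the trifluoromethyl member; the gap, 0.8 kcal/mol, is too close to call.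

Between electronic energy and free energy the two barriers move by -3.5 kcal/mol (the methyl member) and -4.1 kcal/mol (the trifluoromethyl member); taken as the trifluoromethyl member's barrier less the methyl member's, the gap is +1.4 kcal/mol in electronic energy and +0.8 kcal/mol in free energy, a move of 0.6 kcal/mol.

Across 76 counted pairs of 74 reactions in this class, the median size of a barrier's move is 3.9 kcal/mol, that of a gap's move 0.4 kcal/mol; 0.9 kcal/mol or less is the move of eight gaps in ten; of the 50 pairs with a called gap in electronic energy the order is the same in free energy for 40, the other way round for 1 and too close to call for 9; this pair is one of those counted.

With a further pair of the class in view, carry the gap over from electronic energy to free energy unchanged and allow 0.9 kcal/mol, which covers eight cases of ten; against a gap's 0.4 kcal/mol, a barrier's own median move is 3.9 kcal/mol: twice as much or more; these numbers leave aside how near the harmonic treatment comes to the truth.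

For this pair the gap's move is 0.6 kcal/mol: within the 0.9 kcal/mol that covers eight cases of ten; and the order that is called in electronic energy cannot be called in free energy.

How often such an estimate holds was counted on some computed cases of the class; for further cases it may hold less often.

Outside that comparison, on the same geometries, the more reliable ωB97M-V/def2-TZVP gives electronic barriers of 24.6 kcal/mol for the methyl member and 25.7 kcal/mol for the trifluoromethyl member.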